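`O=[c:5]1[o:3][c:6](-c2cccc(-c3ccc(Br)cc3)c2)[n:2][s:9]1`

C6 carries an aryl group: a phenyl ring joined to C6 by a carbon-carbon single bond and bearing, meta to that link, a para-bromophenyl group. C5 carries a carbonyl oxygen outside the ring and is bonded to two ring neighbours. O3, N2 and S9 carry no substituent; each is a ring atom bonded to two ring neighbours. The reaction, with labels on the reacting atoms, is `O=[c:5]1[o:3][c:6](-c2cccc(-c3ccc(Br)cc3)c2)[n:2][s:9]1>>O=[C:5]=[O:3].Brc1ccc(-c2cccc([C:6]#[N+:2][S-:9])c2)cc1`. As drawn, from left to right, this step is a loss of carbon dioxide from a 1,3,4-oxathiazol-2-one to a nitrile sulfide.

The reactant `O=[c:5]1[o:3][c:6](-c2cccc(-c3ccc(Br)cc3)c2)[n:2][s:9]1` is a five-membered heterocycle with one oxygen, one sulfur, one nitrogen and two carbons in its ring. Going round the ring from the carbonyl carbon, the sequence is C5, O3, C6, N2, S9, and S9 closes back onto C5. C5 thus has three heteroatom neighbours: the carbonyl oxygen, O3 and S9. C6 has O3 and N2 as ring neighbours and the aryl group as its third partner. As drawn, C6 and N2 share a double bond.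

Two bonds break: C6-O3 and S9-C5. Both are ring bonds, and losing both cuts the ring into two fragments. One fragment consists of C5, its carbonyl oxygen and O3: this is `O=[C:5]=[O:3]`, carbon dioxide. C5-O3, a single bond in the ring, rises to a double bond, so C5 then carries two double bonds to oxygen. The other fragment holds C6, N2 and S9 and is the nitrile sulfide `[S-:9][N+:2]#[C:6]c1cccc(-c2ccc(Br)cc2)c1`. There C6-N2 is drawn as a triple bond, N2 bears a formal positive charge and S9 a formal negative charge. S9 is a terminal atom, bonded to N2 alone, and the bond between nitrogen and sulfur stays in place. The aryl group stays on C6, and the bromine atom and both benzene rings are unchanged as drawn. The step makes no new link between atoms that were unbonded, and one molecule gives two. The path traced from the saddle point runs to this reactant at one end and to the pair of products at the other.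

How far a bond has come means the share that it has made of its change in Wiberg bond order between the path's two ends; energies are electronic, at B3LYP-D3(BJ)/def2-SVP, in the gas phase, counted from the minimum at the reactant end of the path. 34.1 kcal/mol is the barrier, +8.8 kcal/mol the reaction energy. The saddle point in numbers: C6-O3 2.05 Å (bond order 0.27) and S9-C5 2.20 Å (bond order 0.52). The 44 steps of its class, computed alike, have a median of 62% for how far the two breaking bonds have come at the saddle point, and eight of ten lie between 61% and 63%; here it is 62% on the mean: this step lies at that median. Cut in two at their median reaction energy, +8.6 kcal/mol, these steps stand so: the less uphill half has its saddle points at a median of 62%, the other half at 62%: within a point of each other: in this class the two halves do not part; this step is of the more uphill half. Three classes, computed alike and ordered by their median reaction energies, each with that median and, behind it, the median of how far the bonds have come at its saddle points: a Diels-Alder reaction with an alkyne as the dienophile, 78 steps: -54.9 kcal/mol, 29%; a transfer of two hydrogens from formic acid to a carbonyl group, drawn as one step, 66 steps: -17.7 kcal/mol, 42%; this step's class, 44 steps: +8.6 kcal/mol, 62%. Over the steps of this step's class the bond in C6-O3's place is the further along at the saddle point in 100 of every 100, the one in S9-C5's place in 0; in 0 the two are level or no call can be made; in this step C6-O3 is the further along. Eight of ten or more of the steps of this step's class keep within one point of its median; allow for as much on a next step of the class. B3LYP-D3(BJ)/def2-SVP puts this step's barrier too low: on the same geometries ωB97M-V/def2-TZVP gives 41.8 kcal/mol. ωB97M-V/def2-TZVP also gives this step a reaction energy of +17.6 kcal/mol, though it may overshoot there. At ωB97M-V/def2-TZVP the median reaction energy for this step's class would be about +18 kcal/mol in place of +8.6 kcal/mol.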